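In `C[C:2]1=[C:8](C(F)(F)F)[C:5](=[O:4])[C:3](=[O:10])[N:7]1C>>C/[C:2]([C:8](C(F)(F)F)=[C:5]=[O:4])=[N:7]\C.[C-:3]#[O+:10]`, a methyl group sits on N7, a second methyl group on C2 and a trifluoromethyl group on C8, while the adjacent carbons C3 and C5 each carry a carbonyl oxygen, O10 and O4. The step drawn here, read from left to right, is a loss of carbon monoxide from a pyrrole-2,3-dione to an imidoylketene. The reactant, `C[C:2]1=[C:8](C(F)(F)F)[C:5](=[O:4])[C:3](=[O:10])[N:7]1C`, is a five-membered ring of four carbon atoms and one nitrogen atom. The product side holds two molecules, the open chain `C/[N:7]=[C:2](\C)[C:8](=[C:5]=[O:4])C(F)(F)F` and the diatomic `[C-:3]#[O+:10]`, and neither contains a ring. Two bonds break, N7-C3 and C3-C5, and both end at C3, the amide carbon of the reactant. No bond forms between atoms that stand apart in the reactant. C3 and O10 make up the diatomic product, in which C3-O10 rises to a triple bond and the drawing places a formal negative charge on C3 and a formal positive charge on O10. On the nitrogen side of the broken ring, N7-C2 rises to a double bond, and C8-C2 drops to a single bond. On the other side, C5-C8 rises to a double bond. With C3-C5 gone, C5 is the central carbon of the ketene unit, which spans C8, C5 and O4. C8-C2 is the one link between this ketene unit and the imine unit that N7 and C2 form. The two reaction energies told here are taken between the separate, relaxed molecules of the two sides, as the product side's energy less the reactant side's; in this class one molecule becomes two; a single level serves throughout, B3LYP-D3(BJ)/def2-SVP in the gas phase, for geometries and harmonic frequencies too. A correction of -4.7 kcal/mol leads from this step's reaction energy of 43.0 kcal/mol in electronic energy to 38.3 kcal/mol with zero-point energy. Zero-point energy is what vibrations hold even at absolute zero; where one molecule splits, some of its vibrations turn into translation and rotation of the two parts, which takes from the product side's zero-point energy. Across all classes, over 8,144 computed steps in which one molecule becomes two (none larger than 24 non-hydrogen atoms), the corrections have their median at -3.8 kcal/mol; -5.0 kcal/mol to -2.4 kcal/mol holds four in five; without a class to go by, the estimate is the electronic reaction energy less 3.8 kcal/mol, give or take 1.4 kcal/mol. -4.8 kcal/mol is the median correction of 226 counted steps of this one class; four in five of them lie from -5.1 kcal/mol to -4.6 kcal/mol; this step lies inside that range. To estimate the reaction energy with zero-point energy of a further step of this class, take 4.8 kcal/mol off its electronic reaction energy and allow 0.3 kcal/mol (how far that range reaches from its median); the margins told here describe the correction's spread, not the reaction energy's accuracy. On this step the coarser rule gives 39.2 kcal/mol against 38.3 kcal/mol computed: 0.9 kcal/mol apart, inside the coarser rule's margin of 1.4 kcal/mol. Worked with the class's median, 43.0 kcal/mol less 4.8 kcal/mol comes to 38.2 kcal/mol, 0.1 kcal/mol from the computed 38.3 kcal/mol, inside the class's margin of 0.3 kcal/mol; of the two the class's rule lands nearer. This step's electronic reaction energy is better taken from ωB97M-V/def2-TZVP, which on the same geometries gives +32.6 kcal/mol.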